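One bond has to be made and one broken in `C[C:8](=[O:7])[SiH2:3]c1ccccc1Cl>>C[C:8][O:7][SiH2:3]c1ccccc1Cl`: Si3-O7 forms and Si3-C8 breaks. As drawn, from left to right, this step is a 1,2-shift of silicon from carbon to oxygen in an acylsilane. In the reactant, `C[C:8](=[O:7])[SiH2:3]c1ccccc1Cl`, C8 is the carbon of an acetyl group: it carries a methyl group, a double bond to O7 and a single bond to Si3. Si3 has four neighbours, namely C8, two hydrogens and one carbon of a benzene ring. That ring bears a chlorine on the carbon adjacent to the one bonded to Si3. O7 has a single neighbour in the reactant, C8. In the product, `C[C:8][O:7][SiH2:3]c1ccccc1Cl`, O7 has two neighbours, C8 and Si3, and C8-O7 drops to a single bond. C8 has two bonds as drawn, one to its methyl group and one to O7: it is a carbene carbon. Si3 again has four neighbours, with O7 in the place of C8. Both species are neutral as drawn. No structure was relaxed in a solvent model: each such model acts on the gas-phase geometries as they are; as its zero a barrier has the reactant at its lowest located minimum; the barriers told here are electronic energies, all at B3LYP-D3(BJ)/def2-SVP. For this step a barrier of 38.0 kcal/mol in the gas phase stands beside one of 38.1 kcal/mol in a conductor-like polarizable continuum model of toluene; that makes a shift of +0.1 kcal/mol. Among the steps counted for the class, 105 in all, the median of the shifts is +0.5 kcal/mol, and +0.1 kcal/mol to +0.9 kcal/mol is the span of eight in ten; this step is one of the counted; it lies at the lower edge of that span. When a further step of the class is taken up, the barrier in the conductor-like model of toluene is estimated as the one in the gas phase plus 0.5 kcal/mol; the margin that goes with the estimate is 0.4 kcal/mol (so far does the span reach from its median); the margin is on the shift alone, not on how true the continuum model is; more than half of the median shift is margin here (0.4 kcal/mol of 0.5 kcal/mol): the direction carries to a further step, the size much less so. Taking this step as the case, 38.0 kcal/mol plus 0.5 kcal/mol is 38.5 kcal/mol; the barrier computed in the conductor-like model of toluene is 38.1 kcal/mol; the two lie 0.4 kcal/mol apart, inside the margin; the barrier in the gas phase, left as it is, lies 0.1 kcal/mol from the value computed in the conductor-like model of toluene: nearer than the rule's estimate. This step's gas-phase barrier is better taken from ωB97M-V/def2-TZVP, which on the same geometries gives 30.5 kcal/mol.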